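For the step `N[C:5](C[CH:9]([NH2:6])[CH2:2]O)=[O:8]>>[H]/[N:6]=[CH:9]/C[C:5](N)([OH:8])[CH2:2]O`, which bonds change, how far is its barrier corrected, and what margin does a further step of the same sort need?

In the reactant, C5 is the carbon of an amide group: it bears the carbonyl oxygen O8 and an amino group, and one methylene carbon joins it to C9. C9 bears one hydrogen, the hydroxymethyl carbon C2 and the amino nitrogen N6, which has two hydrogens, H6 among them. A carbon-carbon bond forms, a hydrogen-oxygen bond forms, a carbon-carbon bond breaks, a hydrogen-nitrogen bond breaks, a carbon-nitrogen single bond becomes a double bond and a carbon-oxygen double bond becomes a single bond: this pattern the step shares with the other members of its class, steps that start from one molecule, all from a public data set, all recomputed at one level. For the class it counts which bonds change and which of them share an atom, nothing else in the molecule; no member has more than 10 non-hydrogen atoms.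

The C9-C2 bond breaks and the C2-C5 bond forms, which gives the hydroxymethyl group a new carbon partner. The N6-H6 bond breaks and the O8-H6 bond forms. The C9-N6 bond rises to a double bond, and the C5-O8 bond drops to a single bond. At the saddle point, C9, C2, C5, O8, H6 and N6 form a ring of six atoms. In the product, C5 is a saturated carbon that bears a hydroxyl group, an amino group, the hydroxymethyl group and the methylene carbon. C9 is now the carbon of an imine and N6 bears one hydrogen.

In this class one molecule passes through the saddle point; level, geometries and harmonic frequencies: B3LYP-D3(BJ)/def2-SVP, gas phase; both barriers count from the minimum at the reactant end of the path. Zero-point energy is what a molecule's vibrations keep at absolute zero; a barrier takes in its change from starting point to saddle point. A correction of -3.1 kcal/mol leads from this step's barrier of 74.2 kcal/mol in electronic energy to 71.1 kcal/mol with zero-point energy. 53 steps of the class are counted: their median correction is -3.3 kcal/mol, and four of five run from -4.6 kcal/mol to -1.9 kcal/mol; this step's correction lies inside that range. The rule to carry over: electronic barrier less 3.3 kcal/mol gives the barrier with zero-point energy, within 1.4 kcal/mol for at least four in five counted steps. Here: 70.9 kcal/mol with the median correction, 71.1 kcal/mol by the calculation: 0.2 kcal/mol apart, inside the margin.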